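Student: One saddle point seems to come with several barriers, so which number is meant by "the barrier" of this ring closure?

Tutor: Start with the drawing: `COC(=O)C[C:3]#[N+:2][N-:9][CH:5]=[CH2:4]>>COC(=O)C[C:3]1=[N:2][N:9]=[CH:5][CH2:4]1`. C3 is triply bonded to N2 and carries a methylene group, which links it to the methyl ester group. N2 bears the formal plus charge and is joined to N9, which bears the formal minus charge. N9 also holds the vinyl group, with C5 as its inner carbon and C4 as its methylene end. The two carbons at the ends of this chain are C3 and C4, and C3-C4 forms. N9-C5 rises to a double bond, C5-C4 drops to a single bond, and C3-N2 is drawn as a double bond in the product. The product contains a five-membered ring and carries no formal charges.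

The step drawn here, read from left to right, is a 1,5-electrocyclisation of an N-vinyl nitrile imine.

Now to your question, which opens into three smaller ones. How high is the climb to the saddle point? From which starting point is it counted? And does the figure move when the same structures are treated at other levels?

Energies are given in electronic energy at ωB97M-V/def2-TZVP//B3LYP-D3(BJ)/def2-SVP in the gas phase, unless something else is named, and a barrier is counted from the reactant at its lowest located minimum. For this ring closure, the calculation finds a barrier of 13.1 kcal/mol in electronic energy above the reactant at its lowest located minimum at ωB97M-V/def2-TZVP//B3LYP-D3(BJ)/def2-SVP in the gas phase.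

Take the starting point next. The left side of the drawing is one molecule, so the count begins from that molecule. The path also has a minimum at its reactant end, which is a starting point of its own. The step has a barrier of 13.1 kcal/mol in electronic energy above the minimum at the reactant end of the path at ωB97M-V/def2-TZVP//B3LYP-D3(BJ)/def2-SVP in the gas phase.

Then comes the level of theory, with the structures held in place. Keeping the structures of the saddle point and of the minima on both sides as B3LYP-D3(BJ)/def2-SVP gave them, the barrier in electronic energy above the reactant at its lowest located minimum in the gas phase is 16.8 kcal/mol at B3LYP-D3(BJ)/def2-SVP, 15.7 kcal/mol at M06-2X/6-31G(d), 16.6 kcal/mol at ωB97X-D/def2-SVP and 13.1 kcal/mol at ωB97M-V/def2-TZVP. Each of the other levels can also be compared with the one that supplied the geometries, so take the shifts one at a time. Set against B3LYP-D3(BJ)/def2-SVP, M06-2X/6-31G(d)//B3LYP-D3(BJ)/def2-SVP lowers the barrier, counted from the reactant at its lowest located minimum, by 1.1 kcal/mol, both in electronic energy in the gas phase. Set against B3LYP-D3(BJ)/def2-SVP, ωB97X-D/def2-SVP//B3LYP-D3(BJ)/def2-SVP moves the barrier, counted from the reactant at its lowest located minimum, by 0.2 kcal/mol, which counts as about the same, both in electronic energy in the gas phase.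

Where does the step lead? It ends at the ring `COC(=O)CC1=NN=CC1`. The step has a reaction energy in electronic energy between the minima at the two ends of the path at B3LYP-D3(BJ)/def2-SVP in the gas phase that comes to -40.1 kcal/mol. It also has a reaction energy in electronic energy between the minima at the two ends of the path at ωB97M-V/def2-TZVP//B3LYP-D3(BJ)/def2-SVP in the gas phase that comes to -52.4 kcal/mol.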